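How far does the barrier of `N#Cc1cccc([C:4]#[N+:1][N-:5][C:7](C(F)(F)F)=[CH2:8])c1>>N#Cc1cccc([C:4]2=[N:1][N:5]=[C:7](C(F)(F)F)[CH2:8]2)c1` depend on the level of theory?

Start with the bonds. C4-C8 is the one bond that has to be made, and no bond has to be broken outright. The rest of the work is a change of drawn bond orders along the chain. C4-N1, drawn triple in the reactant, is drawn double in the product. N5-C7 rises to a double bond, and C7-C8 drops to a single bond. C4, N1, N5, C7 and C8 then make up the five-membered ring of the product, with the trifluoromethyl group on C7 and the aryl ring with its cyano group on C4.

As drawn, from left to right, this step is a 1,5-electrocyclisation of an N-vinyl nitrile imine.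

A barrier is always a barrier at some level, so your question needs a starting place. The saddle point and the minima on both sides were optimised at B3LYP-D3(BJ)/def2-SVP, and each of the other levels is a single point on those geometries. How high is the barrier at the starting place? What is the reaction energy there? And what does each other level give for this same saddle point?

Unless something else is named, an energy here is an electronic energy at B3LYP-D3(BJ)/def2-SVP in the gas phase and a barrier is counted from the reactant at its lowest located minimum. For the ring closure, the calculation has a 19.9 kcal/mol barrier above the reactant at its lowest located minimum, in electronic energy at B3LYP-D3(BJ)/def2-SVP in the gas phase. The whole step comes with a reaction energy that comes to -36.9 kcal/mol between the reactant and the product, each at its lowest located minimum, in electronic energy at B3LYP-D3(BJ)/def2-SVP in the gas phase.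

Now the other levels, one at a time. Three of them share one basis set, two share another, and we take them in those groups.

The first group opens with an 18.9 kcal/mol barrier above the reactant at its lowest located minimum, in electronic energy at B3LYP/6-31G(d)//B3LYP-D3(BJ)/def2-SVP in the gas phase. Beside that barrier stands a reaction energy that comes to -39.7 kcal/mol between the reactant and the product, each at its lowest located minimum, in electronic energy at B3LYP/6-31G(d)//B3LYP-D3(BJ)/def2-SVP in the gas phase. With B3LYP-D3(BJ)/def2-SVP as the reference, B3LYP/6-31G(d)//B3LYP-D3(BJ)/def2-SVP moves the barrier, counted from the reactant at its lowest located minimum, by no more than 1.0 kcal/mol, in electronic energy in the gas phase: the two values count as about the same.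

What happens with the second member of this group? It brings a 17.5 kcal/mol barrier above the reactant at its lowest located minimum, in electronic energy at B3LYP-D3(BJ)/6-31G(d)//B3LYP-D3(BJ)/def2-SVP in the gas phase. The step there has a reaction energy that comes to -41.1 kcal/mol between the reactant and the product, each at its lowest located minimum, in electronic energy at B3LYP-D3(BJ)/6-31G(d)//B3LYP-D3(BJ)/def2-SVP in the gas phase. With B3LYP-D3(BJ)/def2-SVP as the reference, B3LYP-D3(BJ)/6-31G(d)//B3LYP-D3(BJ)/def2-SVP gives a barrier, counted from the reactant at its lowest located minimum, that is 2.4 kcal/mol lower, in electronic energy in the gas phase.

The group closes with a 19.3 kcal/mol barrier above the reactant at its lowest located minimum, in electronic energy at M06-2X/6-31G(d)//B3LYP-D3(BJ)/def2-SVP in the gas phase. With it goes a reaction energy that comes to -45.8 kcal/mol between the reactant and the product, each at its lowest located minimum, in electronic energy at M06-2X/6-31G(d)//B3LYP-D3(BJ)/def2-SVP in the gas phase. With B3LYP-D3(BJ)/def2-SVP as the reference, M06-2X/6-31G(d)//B3LYP-D3(BJ)/def2-SVP moves the barrier, counted from the reactant at its lowest located minimum, by no more than 0.6 kcal/mol, in electronic energy in the gas phase: the two values count as about the same.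

Then comes the second group, with its two members. The first of them gives a 17.6 kcal/mol barrier above the reactant at its lowest located minimum, in electronic energy at PBE0-D3(BJ)/def2-TZVP//B3LYP-D3(BJ)/def2-SVP in the gas phase. For the whole step it has a reaction energy that comes to -43.6 kcal/mol between the reactant and the product, each at its lowest located minimum, in electronic energy at PBE0-D3(BJ)/def2-TZVP//B3LYP-D3(BJ)/def2-SVP in the gas phase. With B3LYP-D3(BJ)/def2-SVP as the reference, PBE0-D3(BJ)/def2-TZVP//B3LYP-D3(BJ)/def2-SVP gives a barrier, counted from the reactant at its lowest located minimum, that is 2.3 kcal/mol lower, in electronic energy in the gas phase.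

The last member brings a 17.2 kcal/mol barrier above the reactant at its lowest located minimum, in electronic energy at ωB97X-D/def2-TZVP//B3LYP-D3(BJ)/def2-SVP in the gas phase. The step there comes with a reaction energy that comes to -46.7 kcal/mol between the reactant and the product, each at its lowest located minimum, in electronic energy at ωB97X-D/def2-TZVP//B3LYP-D3(BJ)/def2-SVP in the gas phase. With B3LYP-D3(BJ)/def2-SVP as the reference, ωB97X-D/def2-TZVP//B3LYP-D3(BJ)/def2-SVP gives a barrier, counted from the reactant at its lowest located minimum, that is 2.7 kcal/mol lower, in electronic energy in the gas phase.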